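Notes on one ring closure, as drawn: `O=C1c2c(c3cc(OC[CH:1]=[CH2:7])[c:9]cc3s2)SCCCN1>>C1CCNC(=O)c2sc3c[c:9]4c(OC[CH:1][CH2:7]4)cc3c2S1`. C9 is the ring carbon with the odd electron, on the benzo ring of the fused thiophene, right next to the ring carbon that carries the allyloxy oxygen. C1 is the inner alkene carbon, bonded to the methylene on oxygen, and C7 is the terminal alkene carbon. The thiophene and the ring with the amide and thioether hold none of the labelled atoms.

The drawing shows a six-membered ring closure by an aryl radical on an allyl group.

C7-C9 forms and closes the new ring, C7-C1 becomes a single bond, and in the product C1 carries the odd electron.

The forecaster reasoned that an aryl radical should be very reactive because its odd electron lay in an in-plane orbital. It expected a strongly exothermic closure and an early transition state with a long forming bond. The forecaster argued that the tether would add a cost, since the three-atom link through oxygen would have to bend to bring C7 up to the orbital at C9. It judged that the barrier would sit above that of an addition with no tether.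

Now the geometry. The alkene shows C7-C1 of length 1.32 Å at the path's reactant end. Then comes C7-C9 at 2.31 Å at the saddle point, paired with a C7-C1 separation of 1.35 Å at the transition state. On the forming bond, the guess of 2.30 Å for C7-C9 is 0.01 Å shorter than the calculated value. The closed ring has C7-C9 at 1.51 Å at the path's end and C7-C1 at 1.48 Å in the path's last minimum.

For the energies, gas-phase electronic energy is meant, measured from the minimum at the start of the path. The neural network potential OrbMol v2 gave the energies and coordinates.

How high is the step? The calculation gives a 6.4 kcal/mol barrier. The blind guess of 8.0 kcal/mol for the barrier lies 1.6 kcal/mol over the calculated value. For the step as a whole, the calculation shows a -38.2 kcal/mol reaction energy, from start to end of the path. One starting conformer underlies the barrier. The potential imitates ωB97M-V/def2-TZVPD.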